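In `CC(C)O[C:8](=[CH2:3])[CH2:6][O:1][S@@:5](C)=O>>CC(C)O[C:8]([CH2:3][S:5](C)(=O)=[O:1])=[CH2:6]`, C3-S5 has to be made and C6-O1 has to be broken.

As drawn, from left to right, this step is a [2,3] rearrangement of an allyl sulfinate to an allyl sulfone.

What sits at the reacting atoms in the reactant? C8 bears the isopropoxy group through its oxygen, a double bond to the methylene end C3, and a single bond to the methylene C6. C6 carries O1, and O1 links it to S5. S5 bears a methyl group and a second oxygen, doubly bonded, and it is drawn as a stereocentre.

Which other bonds change? C3-C8 drops to a single bond, C8-C6 rises to a double bond, and O1-S5 rises to a double bond. At the saddle point the reacting atoms form a ring of five atoms.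

What is new in the product? S5 now bears C3, the methyl group and two doubly bonded oxygens, O1 among them, and it is no longer drawn as a stereocentre. C6 is now the methylene end, and C3 is a methylene between C8 and S5.

In this class one molecule passes through the saddle point; its barriers here are measured from the reactant at its lowest located minimum, at B3LYP-D3(BJ)/def2-SVP, gas phase, on that level's own geometries and harmonic frequencies.

At absolute zero the vibrations still hold energy, the zero-point energy; its change up to the saddle point corrects the electronic barrier.

In electronic energy the barrier is 39.5 kcal/mol, with zero-point energy 37.9 kcal/mol: this step's correction comes to -1.6 kcal/mol.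

The median of the corrections over 98 counted steps of this class is -1.2 kcal/mol; between -1.5 kcal/mol and -0.9 kcal/mol lie four of five; the step told here lies under that range.

Expect a further step's barrier with zero-point energy to be its electronic barrier less 1.2 kcal/mol, with a margin of 0.3 kcal/mol, as in at least four of five counted steps of the class.

For this step the median correction gives 38.3 kcal/mol, the computed barrier 37.9 kcal/mol: a gap of 0.4 kcal/mol, outside the margin.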